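`COC(=O)[C:6]1=[N:2][C@H:7](C)[CH2:8]1`

C8-C7 has to break, C8-C6 and N2-C7 each have to rise to a double bond, and C6-N2 has to drop to a single bond, if `COC(=O)[C:6]1=[N:2][C@H:7](C)[CH2:8]1>>COC(=O)[C:6](/[N:2]=[CH:7]/C)=[CH2:8]` is to run as drawn. That list is all the drawing offers, so read it slowly. `COC(=O)[C:6]1=[N:2][C@H:7](C)[CH2:8]1` is a four-membered ring; `[CH2:8]=[C:6](/[N:2]=[CH:7]/C)C(=O)OC` has no ring at all. C6 carries the ester group on both sides of the arrow, and C7 carries the methyl group on both sides. C8 is the methylene carbon of the ring, and in the open chain it stands as a methylene end on C6. N2 stays bonded to both C6 and C7. No atom leaves and no atom comes in, and no pair of atoms that stands apart on the left is joined on the right. Only C8-C7 is lost outright. As drawn, from left to right, this step is a four-electron ring opening of a 1-azetine.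

A drawing has two ends and no height between them, and every claim about that height needs a calculation behind it. For the energies, what follows is electronic energy at B3LYP-D3(BJ)/def2-SVP in the gas phase wherever nothing else is named, with each barrier counted from the minimum at the reactant end of the path. For the bonds, the bond orders are of Wiberg's kind, in the IAO basis.

How high is the climb out of `COC(=O)C1=N[C@H](C)C1`? The calculation finds a barrier in electronic energy above the minimum at the reactant end of the path at B3LYP-D3(BJ)/def2-SVP in the gas phase that comes to 30.8 kcal/mol. Beside it stands a barrier in electronic energy above the minimum at the reactant end of the path at ωB97M-V/def2-TZVP//B3LYP-D3(BJ)/def2-SVP in the gas phase that comes to 33.5 kcal/mol.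

Where on the path is the transition state? The transition state lies at 37% of the stretch of the path in which the bonds change. Judged by how far the bond changes have come, the transition state is central. In how many stages do the bonds change? Along the path the bonds change in one stage.

Now the bond that must go. How much of C8-C7 is left at the transition state? 37% into the stretch of the path in which the bonds change, the electronic energy at B3LYP-D3(BJ)/def2-SVP in the gas phase stands at 30.8 kcal/mol above the minimum at the reactant end of the path; C8-C7 is 2.10 Å long (bond order 0.57). Where does C8-C7 pass the midpoint of its change? C8-C7 reaches half of its change at 40% of the stretch of the path in which the bonds change. Does C8-C7 vanish within the stretch, or does something of the link between C7 and C8 persist at its close? 98% into the stretch of the path in which the bonds change, the electronic energy at B3LYP-D3(BJ)/def2-SVP in the gas phase stands at 7.4 kcal/mol above the minimum at the reactant end of the path; C8-C7 is 2.60 Å long (bond order 0.10).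

At 98% of that stretch the path is not yet at its end: the energy there lies 16.7 kcal/mol above the minimum at the product end of the path. The calculation gives a -9.3 kcal/mol reaction energy in electronic energy between the minima at the two ends of the path at B3LYP-D3(BJ)/def2-SVP in the gas phase.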